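Trace the step `C[C:3]([CH-:10][N+:6](c1cccnc1)=[CH2:8])=[C:4](C)[CH3:9]>>C/[C:3](=[CH:10]/[N:6](c1cccnc1)[CH3:8])[C:4](C)=[CH2:9]` along its path from the reactant end to the product end, and state its barrier.

The bonds to account for are these: H9-C8 forms and H9-C9 breaks. The step drawn here, read from left to right, is a [1,6] shift of hydrogen from a methyl group, cis to the dipole on the far carbon of the vinyl group, to the methylene end of a vinyl azomethine ylide, giving an N-methyl-1-aminodiene. In the reactant, H9 sits on C9, one of the two methyl groups on C4, and C3 carries a further methyl group. C3 and C4 are joined by a double bond. C10 links C3 to N6, and N6 carries C8, C10 and a pyridine ring. The formal negative charge stands on C10 and the formal positive charge on N6. Read as a chain, the heavy atoms run C9, C4, C3, C10, N6, C8: six atoms, with the hydrogen starting at one end and arriving at the other.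

The drawing also shows what must happen to the atoms in between. C9-C4 rises to a double bond and C3-C10 rises to a double bond, while C4-C3 drops to a single bond and N6-C8 drops to a single bond. C8 becomes a methyl group on a neutral N6, C9 becomes a methylene end, and the pyridine ring is drawn alike on both sides.

For the energies along this path, unless the sentence names something else, read every energy as electronic energy at B3LYP-D3(BJ)/def2-SVP in the gas phase and every barrier as measured from the minimum at the reactant end of the path. For the bonds, bond orders are Wiberg bond orders in the IAO basis. Along the path the bonds change in one stage.

Where does the transition state lie? The transition state comes at 39% of the stretch of the path in which the bonds change.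

Where does H9 stand between C9 and C8 at that point? 39% into the stretch of the path in which the bonds change, the electronic energy at B3LYP-D3(BJ)/def2-SVP in the gas phase stands at 2.2 kcal/mol above the minimum at the reactant end of the path; H9-C8 is 1.59 Å long (bond order 0.29), H9-C9 is 1.23 Å long (0.64).

By bond order, how far along is this transition state? The two forming and breaking bonds have made 28% of their change in bond order at the transition state, on average: by that measure (under 40% early, over 60% late) it is early; where it lies on the way, in per cent of the stretch, is another measure.

How high is the barrier? The calculation gives a barrier that comes to 2.2 kcal/mol above the minimum at the reactant end of the path, in electronic energy at B3LYP-D3(BJ)/def2-SVP in the gas phase. Beside it stands a barrier that comes to 5.6 kcal/mol above the minimum at the reactant end of the path, in electronic energy at ωB97M-V/def2-TZVP//B3LYP-D3(BJ)/def2-SVP in the gas phase.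

Beyond the saddle point, the bond to watch is H9-C8: 95% into the stretch of the path in which the bonds change, the electronic energy at B3LYP-D3(BJ)/def2-SVP in the gas phase stands at 20.6 kcal/mol below the minimum at the reactant end of the path; H9-C8 is 1.10 Å long (bond order 0.89), H9-C9 is 1.98 Å long (0.05).

At 95% of that stretch the path is not yet at its end: the energy there lies 7.4 kcal/mol above the minimum at the product end of the path. The step as a whole has a reaction energy that comes to -28.0 kcal/mol between the minima at the two ends of the path, in electronic energy at B3LYP-D3(BJ)/def2-SVP in the gas phase.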